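Student: When `CC(N)N` adds across the double bond of `CC(C)=N`, what does the route from the two molecules to `CC(C)(N)C(C)(N)N` look like, and how high is the climb?

Tutor: Start with what the drawings show. With labels, the reaction is `C[C:1](C)=[NH:6].C[CH:4](N)N>>C[C:1](C)([NH2:6])[C:4](C)(N)N`. C4 carries a methyl group, two amino groups and the hydrogen H4. C1 carries two methyl groups and is doubly bonded to N6, which bears one hydrogen of its own. In the product C4 is joined to C1, and the former H4 sits on N6, which has become an amino group. So C4-C1 forms, H4-N6 forms, C4-H4 breaks, and C1-N6 drops to a single bond. The four reacting atoms C4, H4, N6 and C1 make a ring of four atoms at the transition state.

A forecaster who saw only these structures reasoned as follows. It thought that all the changes would happen around one cyclic arrangement, so the path should run in one stage with no intermediate on the way. The forecaster reasoned that passing a hydrogen from a saturated carbon through so small a ring should be costly. It thought that the two amino groups on C4 would help only in part. The forecaster argued that joining two carbons that both carry methyl groups would add to the cost, and it expected the barrier to be high for these reasons. The forecaster assumed that a light hydrogen would move readily toward the nitrogen lone pair, so H4-N6 should change before C4-C1. Overall, it expected the transition state to be central.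

Now walk along the computed path. Two conventions are needed beforehand: energies are given in electronic energy at B3LYP-D3(BJ)/def2-SVP in the gas phase, unless something else is named, and a barrier is counted from the complex of the two partners. Also, bond orders are Wiberg bond orders in the IAO basis and charges are IAO charges.

Where does H4 stand between its two partners at the top of the climb, and how close have the two carbons come? The answer is found at the saddle point: 45% into the stretch of the path in which the bonds change, the electronic energy at B3LYP-D3(BJ)/def2-SVP in the gas phase stands at 81.5 kcal/mol above the complex of the two partners; C4-C1 is 2.26 Å long (bond order 0.29), H4-N6 is 1.35 Å long (0.30), C4-H4 is 1.57 Å long (0.16). The climb itself comes out as an 81.5 kcal/mol barrier in electronic energy above the complex of the two partners at B3LYP-D3(BJ)/def2-SVP in the gas phase. A single-point energy on the same geometry yields an 86.1 kcal/mol barrier in electronic energy above the complex of the two partners at ωB97M-V/def2-TZVP//B3LYP-D3(BJ)/def2-SVP in the gas phase. On the height, the blind forecast of 46.0 kcal/mol for the barrier in electronic energy above the complex of the two partners at B3LYP-D3(BJ)/def2-SVP in the gas phase was 35.5 kcal/mol too low.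

As for the location of that summit, the blind forecast that the transition state would be central holds: judged by how far the bond changes have come, the transition state is central.

Next, look past the top, at a place where you can ask what remains between C4 and H4 and what the carbon-carbon distance is. On the product side, 73% into the stretch of the path in which the bonds change, the electronic energy at B3LYP-D3(BJ)/def2-SVP in the gas phase stands at 30.8 kcal/mol above the complex of the two partners; C4-C1 is 2.19 Å long (bond order 0.69), H4-N6 is 1.03 Å long (0.90), C4-H4 is 2.23 Å long (0.00).

Two questions remain, the sequence of the bond changes and the form of the path. Turning to the sequence: the blind forecast that H4-N6 would change before C4-C1 along the path has the numbers leaning for it: the two bond orders are about level at the saddle point, and past it they put H4-N6 ahead, though not by enough on every measure for a firm call. The forecast that the path would run in one stage holds: the path has a single stage.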